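`C[C:2](C)=[C:3]=O.C[C:7]#[C:4]Br`

Two methyl groups stand on C2 of the ketene `C[C:2](C)=[C:3]=O`, and its neighbour C3 carries the oxygen atom and nothing else besides C2. The alkyne `C[C:7]#[C:4]Br` has a methyl group on C7 and a bromine atom on C4. The step as drawn is `C[C:2](C)=[C:3]=O.C[C:7]#[C:4]Br>>C[C:2]1(C)[C:3](=O)[C:4](Br)=[C:7]1C`. As drawn, from left to right, this step is a [2+2] cycloaddition of a ketene with an alkyne to a cyclobutenone. None of the four reacting atoms bears a hydrogen atom, and each substituent named above stays on its carbon from reactant to product. Two bonds form, C2-C7 and C3-C4, and each joins a carbon of the ketene to a carbon of the alkyne. The ends of the alkyne differ, so two pairings can be drawn. In the one drawn here, the carbon with the two methyl groups meets the carbon with one methyl group, and the carbon with the oxygen meets the carbon with the bromine. In the ketene, C2 and C3 are joined by a double bond and C3 is also double-bonded to oxygen; C2-C3 drops to a single bond, while the carbon-oxygen double bond at C3 stays as drawn. In the alkyne, C4 and C7 are joined by a triple bond; C4-C7 is a double bond in the product. No bond breaks, and every atom of both molecules stays in the product. The product `C[C:7]1=[C:4](Br)[C:3](=O)[C:2]1(C)C` has a new four-membered ring of C2, C3, C4 and C7, in which C2 is a saturated carbon with two methyl groups, C3 a ketone carbon, C4 an alkene carbon with bromine and C7 an alkene carbon with methyl. On geometries from B3LYP-D3(BJ)/def2-SVP throughout: electronic energies in the gas phase, with barriers from the separated molecules. Between B3LYP/def2-SVP and B3LYP-D3(BJ)/def2-SVP this step's barrier moves by -7.2 kcal/mol: from 26.5 kcal/mol to 19.3 kcal/mol. For that change the class's median is -6.5 kcal/mol over 51 steps computed alike; eight of ten lie between -8.1 kcal/mol and -4.7 kcal/mol; this step lies inside that span. A next step of this class computed alike: its barrier at B3LYP/def2-SVP plus the class's median, give or take 1.8 kcal/mol, is what to expect at B3LYP-D3(BJ)/def2-SVP: it held in eight of ten or more of these steps. For this step the sum is 20.0 kcal/mol and the barrier at B3LYP-D3(BJ)/def2-SVP 19.3 kcal/mol: 0.7 kcal/mol apart, within the allowance; taken as it is, the barrier at B3LYP/def2-SVP misses that at B3LYP-D3(BJ)/def2-SVP by 7.2 kcal/mol; this step is itself among the 51 steps counted.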